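`CC[C:7]#[N+:3][O-:1].C[C:4]#[CH:6]>>CC[c:7]1[n:3][o:1][c:4](C)[cH:6]1`

`CC[C:7]#[N+:3][O-:1].COC[C:4]#[CH:6]>>CC[c:7]1[n:3][o:1][c:4](COC)[cH:6]1`

Read from left to right, both reactions drawn here are of one class: each is a 1,3-dipolar cycloaddition of a nitrile oxide to an alkyne.

One group separates the two structures: a methyl group in the methyl member, a methoxymethyl group in the methoxymethyl member. This group sits on C4, an atom that gains a bond in the reaction. The nitrile oxide is the same molecule in both reactions, propanenitrile oxide: an ethyl group sits on C7, C7 is triply bonded to N3, and N3, with a positive formal charge, is bonded to O1, with a negative formal charge. The second molecule is a terminal alkyne, in which C6 bears a hydrogen and is triply bonded to C4. In the methyl member this alkyne is propyne. In the methoxymethyl member a methylene links C4 to an ether oxygen, and that oxygen bears a methyl group. In both reactions two bonds form, C7-C6 and O1-C4, and no bond breaks as drawn. Each product is an isoxazole, a ring of five atoms in the sequence O1, N3, C7, C6, C4, with the ethyl group on C7 and a hydrogen on C6.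

Two barriers that lie 1.0 kcal/mol or less apart count as too close to call; the numbers compared are barriers at B3LYP-D3(BJ)/def2-SVP in the gas phase; the geometries come from B3LYP-D3(BJ)/def2-SVP for both kinds of energy, the harmonic frequencies from the same level; the two barriers have one kind of zero: the separated molecules; zero-point-corrected means that the zero-point energy of the harmonic vibrations is added to the electronic energy.

The methyl member comes to a barrier of 10.7 kcal/mol in electronic energy, the methoxymethyl member to one of 8.7 kcal/mol; the gap is 2.0 kcal/mol, and the lower barrier is the methoxymethyl member's.

In the zero-point-corrected energy the calculation gives 11.3 kcal/mol for the methyl member and 9.2 kcal/mol for the methoxymethyl member; between the two lies a gap of 2.1 kcal/mol, the methoxymethyl member being the lower.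

With the change of the kind of energy the methyl member's barrier moves by +0.6 kcal/mol and the methoxymethyl member's by +0.5 kcal/mol; the gap between the two, counted as the methoxymethyl member's barrier less the methyl member's, changes from -2.0 kcal/mol to -2.1 kcal/mol, by 0.1 kcal/mol.

Across 101 counted pairs of 82 reactions in this class, the median size of a barrier's move is 0.6 kcal/mol, that of a gap's move 0.2 kcal/mol; 0.4 kcal/mol or less holds for eight of ten gaps; of the 51 pairs whose gap is called in electronic energy, the order is kept in the zero-point-corrected energy by 49, turned round by none and too close to call for 2; this pair is among those counted.

With a further pair of the class in view, the gap in the zero-point-corrected energy is estimated as the gap in electronic energy, plus or minus 0.4 kcal/mol in eight cases of ten; a single barrier is another matter: its median move, 0.6 kcal/mol, is at least twice the gap's, 0.2 kcal/mol; none of these numbers says how accurate the harmonic treatment is.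

Worked on this pair: a move of 0.1 kcal/mol, within the 0.4 kcal/mol that eight of ten keep; the methoxymethyl member has the lower barrier in electronic energy and in the zero-point-corrected energy alike: the order holds.

How often such an estimate holds was counted on some computed cases of the class; for further cases it may hold less often.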